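A: One group is swapped between these two reactions: the 4-cyanophenyl group of `N#Cc1ccc(-c2ccc3onc(C(=O)[O-])c3c2)cc1` becomes the trifluoroacetyl group of `O=C([O-])c1noc2ccc(C(=O)C(F)(F)F)cc12`. Everything else in the two anions stays as it is.

B: Where does that group stand relative to the atoms that react? Draw me the step.

A: Here is the 4-cyanophenyl reaction with its labels: `N#Cc1ccc(-c2cc[c:3]3c(c2)[c:9]([C:2](=[O:10])[O-:7])[n:5][o:6]3)cc1>>N#Cc1ccc(-c2cc[c:3]([O-:6])c([C:9]#[N:5])c2)cc1.[C:2](=[O:10])=[O:7]`. Both reactants hold a five-membered ring fused to a six-membered ring. In the step, C2-C9 breaks and N5-O6 breaks. C2 leaves with O7 and O10 as carbon dioxide, C9 and N5 end as the cyano group of `N#Cc1ccc(-c2cc[c:3]([O-:6])c([C:9]#[N:5])c2)cc1`, and O6 ends as the oxide on C3. The varied group stands on the six-membered ring, para to C3. Its ring carbon keeps all its bonds, and the ring neighbours of that carbon keep theirs.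

B: Then two questions are open. How far apart are the barriers of the two members? And what do the two transition states look like, bond by bond?

A: The barriers come next. What follows is electronic energy at ωB97M-V/def2-TZVP on geometries from B3LYP-D3(BJ)/ma-def2-SVP (with p functions on hydrogen) in a conductor-like polarizable continuum model of acetonitrile, with each barrier counted from the reactant at its lowest located minimum, wherever nothing else is named; the geometries were optimised in that medium too. Going from the 4-cyanophenyl member to the trifluoroacetyl member lowers the barrier in electronic energy above the reactant at its lowest located minimum at ωB97M-V/def2-TZVP//B3LYP-D3(BJ)/ma-def2-SVP (with p functions on hydrogen) in a conductor-like polarizable continuum model of acetonitrile by 3.4 kcal/mol, from 27.7 kcal/mol to 24.3 kcal/mol.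

B: Now the transition states. The group is para to C3, and C3 carries O6. The next bond to ask about is N5-O6. How long is it in each member?

A: In the optimised structures, N5-O6 at the transition state of the trifluoroacetyl member, 2.06 Å, is shorter than that bond at the transition state of the 4-cyanophenyl member, 2.11 Å.

B: And C2-C9, the bond to the departing carbon dioxide?

A: The 4-cyanophenyl member has a C2-C9 distance of 1.79 Å at the transition state of the 4-cyanophenyl member, and the trifluoroacetyl member has a C2-C9 distance of 1.76 Å at the transition state of the trifluoroacetyl member.

B: Within each member, which of the two breaking bonds has come further?

A: Bond orders answer that, and bond orders are Wiberg bond orders in the IAO basis, at B3LYP-D3(BJ)/ma-def2-SVP (with p functions on hydrogen). N5-O6 is further along than C2-C9 at the transition state of the 4-cyanophenyl member. Likewise, N5-O6 is further along than C2-C9 at the transition state of the trifluoroacetyl member.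

B: Where do the transition states stand along the path, and how evenly do the two bonds change?

A: On position, the transition state is central in both members. On progress and evenness, the two members are about the same in the mean share of their change in bond order that the two breaking bonds have made and the synchronicity, all at the transition state.

B: Where does the step end for each member, once carbon dioxide has gone?

A: With the separated products, the reaction energy in electronic energy between the separate, relaxed molecules of the two sides at ωB97M-V/def2-TZVP//B3LYP-D3(BJ)/ma-def2-SVP (with p functions on hydrogen) in a conductor-like polarizable continuum model of acetonitrile for the trifluoroacetyl member, -30.1 kcal/mol, is lower than that for the 4-cyanophenyl member, -23.9 kcal/mol.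

B: And the method used for the geometries: what does it give for the two barriers?

A: With that method, the barrier in electronic energy above the reactant at its lowest located minimum at B3LYP-D3(BJ)/ma-def2-SVP (with p functions on hydrogen) in a conductor-like polarizable continuum model of acetonitrile for the trifluoroacetyl member, 15.9 kcal/mol, is lower than that for the 4-cyanophenyl member, 19.5 kcal/mol.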